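`O=S(=O)(c1ccccc1)[CH:7]=[N+:5]=[N-:2].N#C[C:4]#[C:1]C#N`

Student: Which bonds change when these two molecules react, and in what sequence?

Tutor: Let's start with the ring of five atoms in which the bonds change: C7, N5, N2, C1 and C4. Three of these atoms come from one molecule and two come from the other. Here is the reaction as drawn: `O=S(=O)(c1ccccc1)[CH:7]=[N+:5]=[N-:2].N#C[C:4]#[C:1]C#N>>N#C[C:4]1=[C:1](C#N)[N:2]=[N:5][C@H:7]1S(=O)(=O)c1ccccc1`.

As drawn, from left to right, this step is a 1,3-dipolar cycloaddition of a diazo compound to an alkyne.

Take the two partners one at a time. In `O=S(=O)(c1ccccc1)[CH:7]=[N+:5]=[N-:2]` the atoms C7, N5 and N2 form a chain. C7 carries one hydrogen and the sulfonyl group with its phenyl ring, N5 bears the formal positive charge, and N2, at the end of the chain, bears the formal negative charge. In `N#C[C:4]#[C:1]C#N` the atoms C4 and C1 are the two carbons of the triple bond, and each of them carries a cyano group.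

Now lay the two ends of the chain against those two carbons. C7 meets C4 and N2 meets C1, which gives the two new bonds, C7-C4 and N2-C1, and these close the ring. The product is `N#C[C:4]1=[C:1](C#N)[N:2]=[N:5][C@H:7]1S(=O)(=O)c1ccccc1`. In it, C7 is the ring carbon that keeps its hydrogen and the sulfonyl group. C7-N5 drops to a single bond, and C4-C1 is drawn as a double bond in the ring, with a cyano group on each of its carbons.

Two conventions come next. What follows is electronic energy at B3LYP-D3(BJ)/def2-SVP in the gas phase wherever nothing else is named, with each barrier counted from the complex of the two partners. Bond orders are Wiberg bond orders in the IAO basis.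

Put your eye on C7-C4 and N2-C1. In the calculation, at 4% of the stretch of the path in which the bonds change the electronic energy at B3LYP-D3(BJ)/def2-SVP in the gas phase is 9.9 kcal/mol above the complex of the two partners, with C7-C4 at 2.60 Å (bond order 0.08), N2-C1 at 2.71 Å (0.05).

Where does the transition state lie? The transition state lies at 35% of the stretch of the path in which the bonds change. The climb to it comes out as a 16.2 kcal/mol barrier in electronic energy above the complex of the two partners at B3LYP-D3(BJ)/def2-SVP in the gas phase. Beside that stands an 18.5 kcal/mol barrier in electronic energy above the complex of the two partners at ωB97M-V/def2-TZVP//B3LYP-D3(BJ)/def2-SVP in the gas phase.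

How far have the two forming bonds come at that saddle point? The two forming bonds have made 26% of their change in bond order at the transition state, on average: by that measure (under 40% early, over 60% late) it is early; where it lies on the way, in per cent of the stretch, is another measure.

Do C7-C4 and N2-C1 change together, or one after the other? Along the path C7-C4 changes before N2-C1. C7-C4 reaches half of its change at 46% of the stretch of the path in which the bonds change, and N2-C1 reaches half of its change at 64% of that stretch. The path runs in one stage.

The same two labels, C7-C4 and N2-C1, deserve one more look. At 51% of the stretch of the path in which the bonds change the electronic energy at B3LYP-D3(BJ)/def2-SVP in the gas phase is 11.7 kcal/mol above the complex of the two partners, with C7-C4 at 1.94 Å (bond order 0.61), N2-C1 at 2.22 Å (0.40).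

The point at 51% of that stretch is not the path's end: its energy stands 54.8 kcal/mol above the minimum at the product end of the path. The calculation gives a reaction energy of -43.1 kcal/mol in electronic energy between the minima at the two ends of the path at B3LYP-D3(BJ)/def2-SVP in the gas phase.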